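Start with what the drawing allows and no more. In `COc1ccc([C:5]2=[C:2](C)[CH2:1][S@@:3](=O)[O:6][CH2:4]2)cc1` a six-membered ring holds a methylene C1 bound to S3 and a methylene C4 bound to O6. S3 also carries an oxo oxygen, C2 bears a methyl group, and C5 bears the methoxyphenyl ring. The whole step is drawn as `COc1ccc([C:5]2=[C:2](C)[CH2:1][S@@:3](=O)[O:6][CH2:4]2)cc1>>COc1ccc([C:5]([C:2](C)=[CH2:1])=[CH2:4])cc1.O=[S:3]=[O:6]`.

The step drawn here, read from left to right, is a retro-hetero-Diels-Alder loss of sulfur dioxide from a sultine to a diene.

What must change? C1-S3 and C4-O6 break. C1-C2 and C5-C4 gain double-bond character, O6-S3 rises to a double bond, and C2-C5 drops to a single bond. The drawing cannot say how these changes share the path, so the first question is whether the two breaking bonds should behave alike.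

From the structures one would expect them to differ. The forecaster reasoned that C1-S3 would be long and weak from the outset. It reasoned that the sulfur would be well suited to take up negative character. The forecaster thought that C4-O6 would be the shorter and stronger bond. The forecaster expected C1-S3 to be further along than C4-O6 at the transition state. It expected C1-S3 to be clearly stretched, while C4-O6 should be only partly elongated. The forecaster judged that the stable small molecule would drive the step, but that breaking two bonds at once should still carry a real cost.

What are the actual distances? The optimised reactant has C1-S3 at 1.90 Å at the reactant end of the path and C4-O6 at 1.44 Å. The saddle point shows lengths of 2.31 Å for C1-S3 and 1.96 Å for C4-O6 at the transition state.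

The forecast of 2.45 Å for C1-S3 came out 0.14 Å too long, which counts as a hit. The forecast of 1.95 Å for C4-O6 came out 0.01 Å too short, which counts as a hit.

Lengths alone leave the extent of change open, so bond orders are needed. Here the bond orders are of Wiberg's kind, in the IAO basis and the charges are IAO charges, at B3LYP-D3(BJ)/def2-SVP. How far has each breaking bond come? C1-S3 stands at 52% of its change in bond order at the transition state, and C4-O6 stands at 56% of its change in bond order. The carbon frame at that point carries C1-C2 with a bond order of 1.39, C5-C4 with a bond order of 1.38 and C2-C5 with a bond order of 1.36.

Do the two breaks keep pace along the whole path? Along the path C4-O6 and C1-S3 change together, and the calculation arrives at a synchronicity of 0.96 at the transition state. The blind forecast that C1-S3 would be further along than C4-O6 at the transition state stays open: the calculation does not settle it. Where on the path does this point lie? The saddle point is central, and the path runs in one stage.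

How high is the barrier, and how firm is that figure? Energies are given in electronic energy at ωB97M-V/def2-TZVP//B3LYP-D3(BJ)/def2-SVP in the gas phase, unless something else is named, and a barrier is counted from the reactant at its lowest located minimum. This step's numbers are for its exo transition state, which lies above the endo one. Across the methods tried, the barrier in electronic energy above the reactant at its lowest located minimum in the gas phase, always with the saddle point and the minima on both sides as optimised at B3LYP-D3(BJ)/def2-SVP, comes to 21.2 kcal/mol at B3LYP-D3(BJ)/def2-SVP, 17.2 kcal/mol at B3LYP-D3(BJ)/def2-TZVP, 23.6 kcal/mol at PBE0-D3(BJ)/def2-TZVP, 27.3 kcal/mol at ωB97X-D/6-311+G(d,p) and 26.9 kcal/mol at ωB97M-V/def2-TZVP. The blind forecast of 32.0 kcal/mol for the barrier in electronic energy above the reactant at its lowest located minimum at ωB97M-V/def2-TZVP//B3LYP-D3(BJ)/def2-SVP in the gas phase came out 5.1 kcal/mol too high.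

Does a continuum around the molecule matter? Going from the gas phase to the SMD (solvation model based on density) continuum model of acetonitrile at B3LYP-D3(BJ)/def2-SVP, in electronic energy, moves the barrier, counted from the reactant at its lowest located minimum, by 0.5 kcal/mol, which counts as about the same.

Where does the step end? It closes with a reaction energy of 10.8 kcal/mol in electronic energy between the separate, relaxed molecules of the two sides at ωB97M-V/def2-TZVP//B3LYP-D3(BJ)/def2-SVP in the gas phase.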